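Look at `COC(=O)C[C:2]#[N+:6][N-:4]/[C:3](C)=[N:7]/c1ccccc1>>COC(=O)C[c:2]1[n:6][n:4][c:3](C)[n:7]1-c1ccccc1` and read off, group by group, what sits on the reacting atoms. The step drawn here, read from left to right, is a ring closure of an N-imidoyl nitrile imine to a 4H-1,2,4-triazole. What sits at C2? A methylene group, and that methylene carries the methyl ester group. C2 has a triple bond to N6, and N6 bears a formal positive charge. N6 is joined to N4, which bears a formal negative charge, and neither nitrogen carries any substituent. What comes next along the chain? C3, with a methyl group on it and a double bond to N7, and N7 carries the phenyl group. So you have an open chain of five atoms, running C2, N6, N4, C3, N7, with the ester side at one end and the phenyl group at the other. Which bond is new? C2-N7 forms, joining the two ends of that chain. What happens to the bonds in between? C2-N6 gives up its triple bond and becomes a ring bond. Written with alternating bonds, N4-C3 rises to a double bond and C3-N7 drops to a single bond. The product, `COC(=O)C[c:2]1[n:6][n:4][c:3](C)[n:7]1-c1ccccc1`, has a new five-membered ring of two carbons and three nitrogens, both formal charges are gone, and N7 now bears three carbons: C2, C3 and the phenyl carbon. Electronic energies in the gas phase, barriers from the reactant at its lowest located minimum; both levels on geometries from B3LYP-D3(BJ)/def2-SVP. This step's barrier reads 2.8 kcal/mol at B3LYP-D3(BJ)/def2-SVP and 2.7 kcal/mol at B3LYP-D3(BJ)/def2-TZVP, a move by -0.1 kcal/mol. In its class the 65 steps computed alike have a median move of -0.2 kcal/mol; the middle eight tenths reach from -0.5 kcal/mol to +0.2 kcal/mol: this step lies inside that span. The class's median move, -0.2 kcal/mol, is slight, and the allowance is what counts; take the barrier at B3LYP-D3(BJ)/def2-SVP of a next step computed alike and add the median of its class; the barrier at B3LYP-D3(BJ)/def2-TZVP should lie within 0.4 kcal/mol of that: among the steps counted the allowance covered eight of ten or more. The bare distance between this step's two barriers is 0.1 kcal/mol; once the median is added the distance is 0.1 kcal/mol (the sum: 2.6 kcal/mol): within the allowance. This step is not among the 65 steps counted.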